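`C[c:3]1[n:2][n:5][cH:7][n:6][n:11]1.C[Si](C)(C)C[C:1]#[CH:4]>>C[Si](C)(C)C[C:1]1=[CH:4][C@@:3]2(C)[N:2]=[N:5][C@@H:7]1[N:6]=[N:11]2`

`C[c:3]1[n:2][n:5][cH:7][n:6][n:11]1.[CH:4]#[CH:1]>>C[C@@:3]12[N:2]=[N:5][C@@H:7]([N:6]=[N:11]1)[CH:1]=[CH:4]2`

Taken from left to right as drawn, each of the two reactions is a Diels-Alder reaction of an azine with an alkyne.

One change separates the two structures: the hydrogen on C1 in the hydrogen member is a (trimethylsilyl)methyl group in the (trimethylsilyl)methyl member. The left-hand side of each reaction holds two molecules: a six-membered ring of C3, N2, N5, C7, N6 and N11 with a methyl group on C3, and an alkyne whose triple-bonded carbons are C1 and C4. The right-hand side of each is one bicyclic molecule, with C3 and C7 as bridgeheads linked through N2 and N5, through N11 and N6, and through C4 and C1. The bond changes are the same in both members. C3-C4 forms and C7-C1 forms. No bond between labelled atoms is gone as drawn. C4-C1 drops to a double bond. C3-N11, N6-C7, C3-N2 and N5-C7 each drop to a single bond. N11-N6 and N2-N5 each rise to a double bond. The changed group stands on C1 on both sides: directly on an atom whose bonds change. Its methylene carbon is the atom bonded to C1, and the silicon sits one atom further off.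

Neither the kind of energy nor the medium changes: each number is an electronic reaction energy in the gas phase; which member has the lower, that is the more negative, reaction energy is said only for differences above 1.0 kcal/mol; both reaction energies are defined alike: the difference between the separate, relaxed molecules of the two sides, with the left-hand side subtracted; reactants and products keep the structures optimised at B3LYP-D3(BJ)/def2-SVP, at whichever level their energy is computed.

Taken at B3LYP/def2-SVP, the reaction energy is -30.6 kcal/mol in the (trimethylsilyl)methyl member's case and -35.6 kcal/mol in the hydrogen member's, so that the hydrogen member lies 5.0 kcal/mol lower.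

The reaction energies at B3LYP-D3(BJ)/def2-SVP are -40.8 kcal/mol (the (trimethylsilyl)methyl member) and -41.8 kcal/mol (the hydrogen member); neither is named as the lower, since 1.0 kcal/mol is too close to call.

Subtracting the (trimethylsilyl)methyl member's reaction energy from the hydrogen member's gives the energy of a formal exchange: the hydrogen member's reaction forwards, the (trimethylsilyl)methyl member's backwards.

The step from B3LYP/def2-SVP to B3LYP-D3(BJ)/def2-SVP changes the reaction energy of the (trimethylsilyl)methyl member by -10.2 kcal/mol and that of the hydrogen member by -6.2 kcal/mol; that takes the difference from -5.0 kcal/mol to -1.0 kcal/mol: a change of 4.0 kcal/mol.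

In this class, where 100 pairs of 84 reactions are counted, by size, reaction energies shift by 8.2 kcal/mol in the median and differences change by 0.9 kcal/mol; eight in ten differences change by no more than 2.0 kcal/mol; for the 85 pairs that can be ranked at B3LYP/def2-SVP, the ranking at B3LYP-D3(BJ)/def2-SVP is the same in 81, reversed in none and too close to call in 4; this pair was itself counted for the class.

If a further pair from the class is to be judged, take the difference as it stands at B3LYP/def2-SVP and use that value at B3LYP-D3(BJ)/def2-SVP: eight pairs out of ten stay within 2.0 kcal/mol; the lower member stays the lower in 81 of 85 pairs that can be ranked; one reaction energy alone shifts by 8.2 kcal/mol in the median, at least double the 0.9 kcal/mol of a difference; the accuracy of either level is not what these counts test.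

The rule, applied to this pair, misses by 4.0 kcal/mol, outside the 2.0 kcal/mol allowed; the ranking that can be given at B3LYP/def2-SVP, with the hydrogen member lower, is too close to call at B3LYP-D3(BJ)/def2-SVP.

How often such an estimate holds was counted on some computed cases of the class; for further cases it may hold less often.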